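Which bonds change in `O=[C:6]=[CH:5]F.C[Si](C)(C)CC[CH:2]=[O:7]>>C[Si](C)(C)CC[C@@H:2]1[C@H:5](F)[C:6](=O)[O:7]1`, what barrier does each of two kinds of calculation give this step, and what is to be allowed for on a next step of its class?

As drawn, from left to right, this step is a [2+2] cycloaddition of a ketene with a carbonyl compound to a beta-lactone.

C5-C2 and C6-O7 have to form. C5-C6 and C2-O7 each drop to a single bond. Each of the two new bonds joins an atom of one molecule to an atom of the other.

One reactant, `O=[C:6]=[CH:5]F`, is fluoroketene. Its central carbon C6 has two double bonds, one to C5 and one to an oxygen atom that is not among the reacting atoms. C5 is the end carbon of this unit, and it carries one fluorine atom and one hydrogen atom. The other reactant, `C[Si](C)(C)CC[CH:2]=[O:7]`, is an aldehyde. Its carbonyl carbon C2 has a double bond to O7, and it carries one hydrogen atom and a chain of two methylene groups that ends in a trimethylsilyl group. No bond of that chain is on the list of changes, and the silicon atom stands two methylene groups away from C2.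

Carbon C5 of the ketene bonds to the carbonyl carbon C2, and the central carbon C6 bonds to the carbonyl oxygen O7. The product, `C[Si](C)(C)CC[C@@H:2]1[C@H:5](F)[C:6](=O)[O:7]1`, has a new ring of four atoms: C2, C5, C6 and O7. In it, C5 bears the fluorine atom and a hydrogen atom, C2 bears the silyl chain and a hydrogen atom, and C6 keeps its oxygen atom as a carbonyl group. C2 and C5 are drawn as stereocentres.

Gas phase, electronic energies, barriers from the separated molecules; the geometries come from B3LYP-D3(BJ)/def2-SVP.

The barrier of this step: 11.9 kcal/mol at B3LYP/def2-SVP; 8.5 kcal/mol at B3LYP-D3(BJ)/def2-SVP; the move, -3.4 kcal/mol.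

The 357 steps of its class computed alike show -5.8 kcal/mol in the median for that change, eight of ten between -7.6 kcal/mol and -4.4 kcal/mol: this step lies over the upper end of that span.

For a next step of this class computed alike: add the class's median to the barrier at B3LYP/def2-SVP and allow for 1.8 kcal/mol: so near the sum came to the barrier at B3LYP-D3(BJ)/def2-SVP in eight of ten or more of these steps.

On this step itself 11.9 kcal/mol with the median added gives 6.1 kcal/mol, 2.4 kcal/mol from the 8.5 kcal/mol at B3LYP-D3(BJ)/def2-SVP: outside that allowance.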